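Two bonds have to be made in `C[N+:1](=[CH2:8])[N-:9]C(=O)C(F)(F)F.CCC[CH:5]=[CH2:4]>>CCC[C@H:5]1[N:9](C(=O)C(F)(F)F)[N:1](C)[CH2:8][CH2:4]1`: C8-C4 and N9-C5. C8 is the methylene carbon on N1, which carries the methyl group and the formal positive charge. N9 carries the formal negative charge and the trifluoroacetyl group. C4 is the terminal carbon of the alkene, and C5 bears the propyl chain. No bond is lost outright: C8-N1 drops to a single bond, and C4-C5 drops to a single bond. The product is a five-membered ring with two adjacent nitrogens.

As drawn, from left to right, this step is a 1,3-dipolar cycloaddition of an azomethine imine to an alkene.

The transition state we follow here is the exo one. How high is it? And when you quote "the barrier", which kind of energy do you mean, and where do you start counting?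

Let us fix a convention: energies are given in electronic energy at ωB97M-V/def2-TZVP//B3LYP-D3(BJ)/def2-SVP in the gas phase and a barrier is counted from the separated molecules, unless something else is named. On that footing the calculation places the saddle point at a 9.7 kcal/mol barrier at ωB97M-V/def2-TZVP//B3LYP-D3(BJ)/def2-SVP in the gas phase, in electronic energy, above the separated molecules.

Now walk through the kinds of energy. With zero-point energy included, you have an 11.2 kcal/mol barrier at ωB97M-V/def2-TZVP//B3LYP-D3(BJ)/def2-SVP in the gas phase, in electronic energy with zero-point energy, above the separated molecules. Next comes a 10.6 kcal/mol barrier at ωB97M-V/def2-TZVP//B3LYP-D3(BJ)/def2-SVP in the gas phase, in enthalpy, above the separated molecules.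

What about the free energy of activation? It is the difference between the saddle point and its starting point that enters the rate constant of a step. The first value you meet is a 25.1 kcal/mol barrier at ωB97M-V/def2-TZVP//B3LYP-D3(BJ)/def2-SVP in the gas phase, in free energy (harmonic, 1 atm), above the separated molecules. Treat the low modes differently, and you read a 25.5 kcal/mol barrier at ωB97M-V/def2-TZVP//B3LYP-D3(BJ)/def2-SVP in the gas phase, in free energy (low modes after Grimme, 1 atm), above the separated molecules.

The standard state is the last choice on this list. In the harmonic treatment you now find a 23.2 kcal/mol barrier at ωB97M-V/def2-TZVP//B3LYP-D3(BJ)/def2-SVP in the gas phase, in free energy (harmonic, 1 M), above the separated molecules. With the low modes treated as before, the value is a 23.6 kcal/mol barrier at ωB97M-V/def2-TZVP//B3LYP-D3(BJ)/def2-SVP in the gas phase, in free energy (low modes after Grimme, 1 M), above the separated molecules.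

From where do you count, though? The two partners also form a complex, and that minimum offers a second zero. From it, the calculation gives an 11.4 kcal/mol barrier at ωB97M-V/def2-TZVP//B3LYP-D3(BJ)/def2-SVP in the gas phase, in electronic energy, above the complex of the two partners. In free energy, from that same complex, you have a 14.0 kcal/mol barrier at ωB97M-V/def2-TZVP//B3LYP-D3(BJ)/def2-SVP in the gas phase, in free energy (low modes after Grimme, 1 M), above the complex of the two partners.

How far apart do the two zeros lie? Counted from the complex of the two partners the barrier in electronic energy at B3LYP-D3(BJ)/def2-SVP in the gas phase is 4.6 kcal/mol higher than counted from the separated molecules. One caution: in a basis of this size each partner borrows the other's basis functions once the two are close, which lowers the complex and the transition state by a few kcal/mol against the separated molecules (basis-set superposition).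

And where does the step lead? The step has a reaction energy of -36.2 kcal/mol at B3LYP-D3(BJ)/def2-SVP in the gas phase, in electronic energy, between the minima at the two ends of the path. It also has a reaction energy of -39.7 kcal/mol at ωB97M-V/def2-TZVP//B3LYP-D3(BJ)/def2-SVP in the gas phase, in electronic energy, between the minima at the two ends of the path.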